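Let us begin with what is on the board. On the left we have `CC[C:5]#[N+:7][CH2-:2]`. C5 carries an ethyl group and is triply bonded to N7; N7 carries the formal positive charge and holds C2, a methylene end with the formal negative charge. Beside it we write `C[C:3]#[C:8]c1ccccc1Cl`. C3 carries a methyl group, C8 carries a phenyl ring with a chlorine ortho to the alkyne, and C3 and C8 are the two alkyne carbons.

On the right stands `CC[C:5]1=[N:7][CH2:2][C:8](c2ccccc2Cl)=[C:3]1C`. This molecule holds a five-membered ring with one nitrogen in it, and it carries no formal charges. Going round that ring from the ethyl-bearing carbon, we read C5, N7, C2, C8, C3 and back to C5. The ethyl group stays on C5, the methyl group stays on C3, and the chlorophenyl ring stays on C8. Two bonds form: C5-C3 and C2-C8. Each of the two alkyne carbons thus gains one new neighbour in the ring: C3 is joined to C5, and C8 is joined to C2. The methylene end C2 ends up between N7 and C8, and C5 ends up between N7 and C3. C3-C8 and C5-N7 are each a triple bond on the left and a double bond on the right, while C2 and N7 are joined by a single line in both drawings.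

The step drawn here, read from left to right, is a 1,3-dipolar cycloaddition of a nitrile ylide to an alkyne.

With the drawings read, we can ask what the calculation says of the step between them. Two conventions go up next. By bond order is meant the Wiberg bond order in the IAO basis. The setting, unless another is named: electronic energy, B3LYP-D3(BJ)/def2-SVP, the gas phase, with a barrier measured from the complex of the two partners. The path runs in one stage.

Where does the transition state lie? 30% of the stretch of the path in which the bonds change lies before the transition state. Counted in bond orders, the two forming bonds have made 19% of their change in bond order at the transition state, on average: by that measure (under 40% early, over 60% late) it is early; where it lies on the way, in per cent of the stretch, is another measure.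

How high is the barrier? The calculation gives a 9.9 kcal/mol barrier at B3LYP-D3(BJ)/def2-SVP in the gas phase, in electronic energy, above the complex of the two partners. Beside it stands an 11.8 kcal/mol barrier at ωB97M-V/def2-TZVP//B3LYP-D3(BJ)/def2-SVP in the gas phase, in electronic energy, above the complex of the two partners.

We put a finger on C5-C3 and C2-C8: 30% into the stretch of the path in which the bonds change, the electronic energy at B3LYP-D3(BJ)/def2-SVP in the gas phase stands at 9.9 kcal/mol above the complex of the two partners; C5-C3 is 2.33 Å long (bond order 0.24), C2-C8 is 2.64 Å long (0.15).

Our eyes move on to the same atoms, C5 and C3, C2 and C8: 97% into that stretch the energy stands at -59.9 kcal/mol; C5-C3 is 1.62 Å long (bond order 0.99), C2-C8 is 1.63 Å long (0.94).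

At 97% of that stretch the path is not yet at its end: the energy there lies 24.8 kcal/mol above the minimum at the product end of the path. The step has a -84.7 kcal/mol reaction energy at B3LYP-D3(BJ)/def2-SVP in the gas phase, in electronic energy, between the minima at the two ends of the path.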